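`O=[c:5]1[o:2][c:3](C2CCCC2)[n:8][s:6]1`

Take the two bonds that have to break, C3-O2 and S6-C5, and find them in the drawing: `O=[c:5]1[o:2][c:3](C2CCCC2)[n:8][s:6]1>>O=[C:5]=[O:2].C1CCC([C:3]#[N+:8][S-:6])C1`. The step drawn here, read from left to right, is a loss of carbon dioxide from a 1,3,4-oxathiazol-2-one to a nitrile sulfide. What stands on the left? One molecule, a five-membered ring with two carbons, an oxygen, a nitrogen and a sulfur in it. Walk round it and you meet C5, O2, C3, N8 and S6, and S6 is bonded back to C5. C5 carries a carbonyl oxygen outside the ring, and C3 carries a cyclopentyl group, joined through one carbon of that group. N8 and S6 carry nothing beyond their ring neighbours. And on the right? Two molecules. One is carbon dioxide, `O=[C:5]=[O:2]`, with C5 in the middle between the carbonyl oxygen and O2. The other is `[S-:6][N+:8]#[C:3]C1CCCC1`, an open chain: the cyclopentyl group on C3, then N8, then S6 at the end. Formal charges appear there, plus on N8 and minus on S6. Which bonds are new? You will find no new pair of atoms joined on the product side. Two links are gone, C3-O2 and S6-C5. C5-O2 rises to a double bond. C3-N8 is drawn as a triple bond in the nitrile sulfide. Each reaction energy is taken between the separate, relaxed molecules of the two sides; one set of geometries, optimised at B3LYP-D3(BJ)/def2-SVP, serves both levels; all energies are electronic energies in the gas phase. This step's reaction energy reads 10.6 kcal/mol at B3LYP/def2-SVP and 15.8 kcal/mol at B3LYP-D3(BJ)/def2-SVP; the shift is +5.2 kcal/mol. For this class (261 counted steps), the same change of level shifts the reaction energy by +4.8 kcal/mol in the median, by +4.5 kcal/mol to +5.3 kcal/mol in eight of ten; this step, one of those counted, lies inside that span. Given a further step of the class, add 4.8 kcal/mol to its reaction energy at B3LYP/def2-SVP to estimate the one at B3LYP-D3(BJ)/def2-SVP, usually to within 0.5 kcal/mol (how far that span reaches from its median); it is the shift's spread that the margin measures: how near either level comes to the true value is another matter. Worked on this step, 10.6 kcal/mol plus 4.8 kcal/mol makes 15.4 kcal/mol; the value computed at B3LYP-D3(BJ)/def2-SVP is 15.8 kcal/mol; the two values lie 0.4 kcal/mol apart, inside the margin.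

How often such an estimate holds was counted on some computed cases of the class; for further cases it may hold less often.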